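`CC(=O)N[CH2:4][CH2:1][Se@@:7](C)=[O:6]>>CC(=O)N[CH:4]=[CH2:1].C[Se:7][OH:6]`

`CC(C)C[CH2:4][CH2:1][Se@@:7](C)=[O:6]>>CC(C)C[CH:4]=[CH2:1].C[Se:7][OH:6]`

The pair shown is made of two reactions of a single class: each time, from left to right as drawn, a selenoxide syn elimination.

One group separates the two structures: C4 carries the acetamido group in the acetamido member and the isobutyl group in the isobutyl member. In both members the left-hand side is one molecule, a selenoxide: C4 holds H4 and is joined to C1, and C1 is joined to Se7, which carries a methyl group and O6. The right-hand side is two molecules: an alkene, and a small selenium compound in which Se7 carries a methyl group and O6, and O6 carries the former H4. The H4-O6 bond forms, the H4-C4 and C1-Se7 bonds break, C4-C1 rises to a double bond, and Se7-O6 drops to a single bond. On both sides the changed group stands directly on C4, an atom whose bonds change: through nitrogen in the acetamido member, through a methylene carbon in the isobutyl member.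

The four reaction energies are electronic energies, computed at B3LYP-D3(BJ)/def2-SVP; the structures of reactants and products were optimised once, in the gas phase, and both media use them; a difference of 1.0 kcal/mol or less is too close to call; above that, the lower reaction energy is the more negative or less positive one; one definition serves both members: right-hand side less left-hand side, taken between the separate, relaxed molecules of the two sides.

In the gas phase, 0.1 kcal/mol is computed as the reaction energy of the acetamido member, 1.6 kcal/mol as that of the isobutyl member: a difference of 1.5 kcal/mol, and the acetamido member lies lower.

In a conductor-like polarizable continuum model of toluene the acetamido member shows a reaction energy of 0.1 kcal/mol, the isobutyl member one of 2.5 kcal/mol; the difference comes to 2.4 kcal/mol, and the lower value belongs to the acetamido member.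

Subtracting the acetamido member's reaction energy from the isobutyl member's gives the energy of a formal exchange: the isobutyl member's reaction forwards, the acetamido member's backwards.

From the gas phase to the conductor-like model of toluene, 0.0 kcal/mol is the shift of the acetamido member's reaction energy and +0.9 kcal/mol that of the isobutyl member's; the difference reads +1.5 kcal/mol in the gas phase and +2.4 kcal/mol in the conductor-like model of toluene and so changes by 0.9 kcal/mol.

From 71 reactions of this class 67 pairs were formed and counted: the median shift of a reaction energy is 0.4 kcal/mol in size, the median change of a difference 0.5 kcal/mol; eight in ten differences change by 0.9 kcal/mol or less; of 49 pairs with a lower member in the gas phase, that member is still the lower in the conductor-like model of toluene in 44, the other one in none, and the call is too close in 5; this pair is one of the pairs counted for the class.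

For a pair of the class that was not counted, take the difference in the conductor-like model of toluene to be its value in the gas phase: within 0.9 kcal/mol of that value eight times out of ten; in 44 of the 49 ranked pairs the lower member stays the same; single reaction energies are shifted no more than differences in this class: 0.4 kcal/mol against 0.5 kcal/mol in the median; the counts compare one setting with the other and give no verdict on the continuum model.

In this pair the difference changes by 0.9 kcal/mol, within the rule's 0.9 kcal/mol; the ranking is the same both times: the acetamido member lies lower in the gas phase and in the conductor-like model of toluene.

How often such an estimate holds was counted on some computed cases of the class; for further cases it may hold less often.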